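`CCO[C:1]([CH2:4][O:3][CH:8]=[CH2:5])=[CH2:6]`

Before any number, the bonds. C5-C6 forms and O3-C4 breaks. Around them the drawn structures shift their double bonds: C8-O3 rises to a double bond, C4-C1 rises to a double bond, C5-C8 drops to a single bond, and C1-C6 drops to a single bond. The starting material `[CH2:5]=[CH:8][O:3][CH2:4][C:1](=[CH2:6])OCC` holds a vinyl group on O3 and, beyond the methylene C4, an alkene carbon C1 that bears an ethoxy group. The product `[CH2:4]=[C:1]([CH2:6][CH2:5][CH:8]=[O:3])OCC` ends in an aldehyde at C8, and the ethoxy group still stands on C1. At the saddle point the reacting atoms form a ring of six atoms, in a boat shape.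

What has to be fixed before a barrier can be quoted at all? The convention, and it is this: barriers are counted from the reactant at its lowest located minimum; unless something else is named they are given in electronic energy, in the gas phase, at B3LYP-D3(BJ)/def2-SVP. The saddle point and the minima on both sides were optimised at that level, and each further level is a single point on those structures.

How high is the climb at the level of the geometries? The answer of the calculation is a barrier of 34.3 kcal/mol in electronic energy above the reactant at its lowest located minimum at B3LYP-D3(BJ)/def2-SVP in the gas phase.

What do the remaining levels make of this same step? With the related level first, the result is a barrier of 36.7 kcal/mol in electronic energy above the reactant at its lowest located minimum at B3LYP/6-31G(d)//B3LYP-D3(BJ)/def2-SVP in the gas phase. Next in line stands a barrier of 41.7 kcal/mol in electronic energy above the reactant at its lowest located minimum at M06-2X/6-31G(d)//B3LYP-D3(BJ)/def2-SVP in the gas phase. With the extended basis set, the single points yield a barrier of 41.3 kcal/mol in electronic energy above the reactant at its lowest located minimum at M06-2X/6-311+G(d,p)//B3LYP-D3(BJ)/def2-SVP in the gas phase. The fifth entry is a barrier of 40.9 kcal/mol in electronic energy above the reactant at its lowest located minimum at ωB97M-V/def2-TZVP//B3LYP-D3(BJ)/def2-SVP in the gas phase.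

And what of the energy between the two sides? At the level of the geometries, the step comes with a -19.1 kcal/mol reaction energy in electronic energy between the separate, relaxed molecules of the two sides at B3LYP-D3(BJ)/def2-SVP in the gas phase. The second level has a -18.4 kcal/mol reaction energy in electronic energy between the separate, relaxed molecules of the two sides at B3LYP/6-31G(d)//B3LYP-D3(BJ)/def2-SVP in the gas phase. Then comes a -18.0 kcal/mol reaction energy in electronic energy between the separate, relaxed molecules of the two sides at M06-2X/6-31G(d)//B3LYP-D3(BJ)/def2-SVP in the gas phase. Beside it stands a -17.7 kcal/mol reaction energy in electronic energy between the separate, relaxed molecules of the two sides at M06-2X/6-311+G(d,p)//B3LYP-D3(BJ)/def2-SVP in the gas phase. The row closes with a -18.9 kcal/mol reaction energy in electronic energy between the separate, relaxed molecules of the two sides at ωB97M-V/def2-TZVP//B3LYP-D3(BJ)/def2-SVP in the gas phase.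

How far does each barrier stand from that of the geometries' own level, and in which direction? In electronic energy in the gas phase, the change from B3LYP-D3(BJ)/def2-SVP to B3LYP/6-31G(d)//B3LYP-D3(BJ)/def2-SVP raises the barrier, counted from the reactant at its lowest located minimum, by 2.5 kcal/mol. In electronic energy in the gas phase, the change from B3LYP-D3(BJ)/def2-SVP to M06-2X/6-31G(d)//B3LYP-D3(BJ)/def2-SVP raises the barrier, counted from the reactant at its lowest located minimum, by 7.4 kcal/mol. In electronic energy in the gas phase, the change from B3LYP-D3(BJ)/def2-SVP to M06-2X/6-311+G(d,p)//B3LYP-D3(BJ)/def2-SVP raises the barrier, counted from the reactant at its lowest located minimum, by 7.0 kcal/mol. In electronic energy in the gas phase, the change from B3LYP-D3(BJ)/def2-SVP to ωB97M-V/def2-TZVP//B3LYP-D3(BJ)/def2-SVP raises the barrier, counted from the reactant at its lowest located minimum, by 6.7 kcal/mol.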